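`C[Se@@:3](=[O:1])[CH2:5][CH2:2]c1ccoc1>>C[Se:3][OH:1].c1cc([CH:2]=[CH2:5])co1`

`CC(C)C[CH2:2][CH2:5][Se@@:3](C)=[O:1]>>CC(C)C[CH:2]=[CH2:5].C[Se:3][OH:1]`

The pair shown is made of two reactions of a single class: each time, from left to right as drawn, a selenoxide syn elimination.

One change separates the two: the group on C2 is a 3-furyl ring in the 3-furyl member and an isobutyl chain in the isobutyl member. Left-hand side of each member: one molecule, a selenoxide with a methyl group and O1 on Se3, plus a two-carbon link running from Se3 through C5 to C2. C2 carries H2 and the varied group. Right-hand side of each member: two molecules. In one, Se3 still has its methyl group, Se3 is singly bonded to O1, and O1 now carries the former H2. The other is an alkene with C2 and C5 as its double-bonded carbons, and C5 is a methylene end. Bond changes, told once for both members: H2-O1 forms, H2-C2 breaks, C5-Se3 breaks, and C2-C5 rises to a double bond. The varied group sits directly on C2 on both sides, so it stands on an atom whose bonds change. It is attached to C2 through a ring carbon in the 3-furyl member and through a methylene carbon in the isobutyl member.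

The same structures, those optimised at B3LYP-D3(BJ)/def2-SVP, are used at both levels; both reaction energies are defined alike: the difference between the separate, relaxed molecules of the two sides, with the left-hand side subtracted; lower means further towards the negative; at 1.0 kcal/mol or less apart, two reaction energies are too close to call; neither the kind of energy nor the medium changes: each number is an electronic reaction energy in the gas phase.

The reaction energies at B3LYP-D3(BJ)/def2-SVP are 0.8 kcal/mol (the 3-furyl member) and 1.6 kcal/mol (the isobutyl member); the two differ by 0.8 kcal/mol: too close to call.

For the reaction energy at B3LYP-D3(BJ)/def2-TZVP the calculation returns 0.4 kcal/mol for the 3-furyl member and 1.5 kcal/mol for the isobutyl member; the 3-furyl member's reaction energy is the lower of the two, by 1.1 kcal/mol.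

The isobutyl member's reaction energy less the 3-furyl member's equals the energy of an exchange on paper, in which the isobutyl member's reaction runs forwards and the 3-furyl member's backwards.

From B3LYP-D3(BJ)/def2-SVP to B3LYP-D3(BJ)/def2-TZVP, -0.4 kcal/mol is the shift of the 3-furyl member's reaction energy and -0.1 kcal/mol that of the isobutyl member's; the difference between the two changes by 0.3 kcal/mol, from +0.8 kcal/mol to +1.1 kcal/mol.

Within the class (76 counted pairs from 80 reactions), by size, reaction energies shift by 0.5 kcal/mol in the median and differences change by 0.3 kcal/mol; eight in ten differences change by no more than 1.1 kcal/mol; for the 55 pairs that can be ranked at B3LYP-D3(BJ)/def2-SVP, the ranking at B3LYP-D3(BJ)/def2-TZVP is the same in 48, reversed in none and too close to call in 7; this pair is one of the pairs counted for the class.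

On a further pair from this class, the difference at B3LYP-D3(BJ)/def2-TZVP can be put equal to the one at B3LYP-D3(BJ)/def2-SVP, a rule that is off by 1.1 kcal/mol or less eight times out of ten; the lower member stays the lower in 48 of 55 pairs that can be ranked; single reaction energies are shifted more, but less than twice as much: 0.5 kcal/mol against 0.3 kcal/mol in the median; what is measured is the change of level, not the error of either level.

This pair's own difference changes by 0.3 kcal/mol between the two settings, within the rule's 1.1 kcal/mol; no ranking can be given at B3LYP-D3(BJ)/def2-SVP; at B3LYP-D3(BJ)/def2-TZVP the 3-furyl member is the lower.

How often such an estimate holds was counted on some computed cases of the class; for further cases it may hold less often.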